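A: Start with what is drawn. The reactant `N[c:1]1[n:5][cH:3][n:7][nH:6]1` is a ring of five atoms. C1 carries an amino group outside the ring and sits between the ring nitrogens N5 and N6. N6 bears a hydrogen and is joined to N7. C3 bears a hydrogen and sits between N5 and N7.

B: And the products?

A: Two fragments, `[N+:7](#[CH:3])[NH-:6]` and `N[C:1]#[N:5]`. The amino group stays on C1 and leaves with N5. C3, N7 and N6 leave as a chain of three atoms, drawn with a positive formal charge on N7 and a negative one on N6.

B: So which ring bonds are given up?

A: Two of them. C1-N6 breaks and N5-C3 breaks. In the drawing C1-N5 ends as a triple bond, and so does C3-N7. At the saddle point the reacting atoms form a ring of five atoms.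

B: Two ring bonds go in a single step, and the pieces are drawn with formal charges. How high is the climb, and how much of it stays in the products?

A: First the convention: unless something else is named, an energy here is an electronic energy at B3LYP-D3(BJ)/def2-SVP in the gas phase, and a barrier is counted from the minimum at the reactant end of the path. The geometries were optimised there, and the calculation gives a barrier of 90.0 kcal/mol in electronic energy above the minimum at the reactant end of the path at B3LYP-D3(BJ)/def2-SVP in the gas phase. Between the two ends it gives a 74.5 kcal/mol reaction energy in electronic energy between the minima at the two ends of the path at B3LYP-D3(BJ)/def2-SVP in the gas phase.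

B: That level carries a dispersion term. What does the term do to this barrier?

A: Single points on the same structures give a barrier of 90.2 kcal/mol in electronic energy above the minimum at the reactant end of the path at B3LYP/def2-SVP//B3LYP-D3(BJ)/def2-SVP in the gas phase. In short, at B3LYP-D3(BJ)/def2-SVP, in electronic energy, the D3(BJ) dispersion term moves the barrier, counted from the minimum at the reactant end of the path, by 0.2 kcal/mol, which counts as about the same.

B: Then the next name on the list. What does it give for the barrier?

A: The calculation gives a barrier of 94.3 kcal/mol in electronic energy above the minimum at the reactant end of the path at M06-2X/def2-TZVP//B3LYP-D3(BJ)/def2-SVP in the gas phase. Set against the level of the geometries, in electronic energy in the gas phase, the change from B3LYP-D3(BJ)/def2-SVP to M06-2X/def2-TZVP//B3LYP-D3(BJ)/def2-SVP raises the barrier, counted from the minimum at the reactant end of the path, by 4.3 kcal/mol.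

B: And its reaction energy?

A: There the calculation gives a 76.6 kcal/mol reaction energy in electronic energy between the minima at the two ends of the path at M06-2X/def2-TZVP//B3LYP-D3(BJ)/def2-SVP in the gas phase.

B: One level is left. Which way does this one go, and by how much?

A: For the reaction energy it gives a 79.2 kcal/mol reaction energy in electronic energy between the minima at the two ends of the path at ωB97M-V/def2-TZVP//B3LYP-D3(BJ)/def2-SVP in the gas phase. For the climb it gives a barrier of 95.1 kcal/mol in electronic energy above the minimum at the reactant end of the path at ωB97M-V/def2-TZVP//B3LYP-D3(BJ)/def2-SVP in the gas phase. Against the starting level, in electronic energy in the gas phase, the change from B3LYP-D3(BJ)/def2-SVP to ωB97M-V/def2-TZVP//B3LYP-D3(BJ)/def2-SVP raises the barrier, counted from the minimum at the reactant end of the path, by 5.1 kcal/mol.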